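In `CCC[C@:3]1(C)[CH2:7][N:2](C)[C:9]1=O>>CCC[C:3](C)=[CH2:7].C[N:2]=[C:9]=O` two bonds have to break: C3-C9 and C7-N2. The reactant holds a ring of four atoms. C3-C7 rises to a double bond, and N2-C9 rises to a double bond.

The propyl member starts from `CCC[C@:3]1(C)[CH2:7][N:2](C)[C:9]1=O`, the trifluoroacetyl member from `C[N:2]1[CH2:7][C@:3](C)(C(=O)C(F)(F)F)[C:9]1=O`. They differ in one group, the one on C3, and C3 is itself a reacting atom, the carbon at which C3-C9 breaks. What has to be known? Does a swap on C3 touch the barrier at all, and by how much? If it does, what differs in the two breaking bonds at the transition state?

Any number for that needs its terms: unless something else is named, an energy here is an electronic energy at ωB97M-V/def2-TZVP on geometries from B3LYP-D3(BJ)/def2-SVP in the gas phase and a barrier is counted from the reactant at its lowest located minimum. Then the barrier itself. In the calculation, going from the propyl member to the trifluoroacetyl member lowers the barrier in electronic energy above the reactant at its lowest located minimum at ωB97M-V/def2-TZVP//B3LYP-D3(BJ)/def2-SVP in the gas phase by 7.1 kcal/mol, from 60.2 kcal/mol to 53.1 kcal/mol.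

A barrier alone leaves the atoms out of view. What do they do at the two saddle points? The group stands on C3. The bond to ask about next is C3-C9. How stretched is it at each saddle point? C3-C9 at the transition state of the trifluoroacetyl member, 2.25 Å, is longer than that bond at the transition state of the propyl member, 1.91 Å. A length is one measure of a bond, and a second needs its definition: the bond orders are of Wiberg's kind, in the IAO basis, at B3LYP-D3(BJ)/def2-SVP. How much of its change in bond order has C3-C9 made? The share of its change in bond order that C3-C9 has made at the transition state of the propyl member, 53%, is smaller than that at the transition state of the trifluoroacetyl member, 78%.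

C7 is the neighbour of C3, and C7-N2 is the other bond that has to break. How long is it? C7-N2 at the transition state of the trifluoroacetyl member, 1.93 Å, is shorter than that bond at the transition state of the propyl member, 2.23 Å. And its share of the change in bond order? The share of its change in bond order that C7-N2 has made at the transition state of the propyl member, 77%, is larger than that at the transition state of the trifluoroacetyl member, 56%.

Inside the propyl member, which of the two bonds has come further? The calculation finds that at the transition state of the propyl member, C3-C9 is less advanced than C7-N2. Where on the path do the saddle points stand? The transition state is late in both members.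

The step ends in a pair of separate molecules: `CN=C=O` in both members, beside `C=C(C)CCC` or `C=C(C)C(=O)C(F)(F)F`. With those molecules as the end point, the reaction energy in electronic energy between the separate, relaxed molecules of the two sides at ωB97M-V/def2-TZVP//B3LYP-D3(BJ)/def2-SVP in the gas phase for the propyl member, 17.8 kcal/mol, is higher than that for the trifluoroacetyl member, 14.3 kcal/mol.

Does the C7-N2 distance at the transition state go along with the barrier in this pair?

In this pair the lower barrier in electronic energy above the reactant at its lowest located minimum at ωB97M-V/def2-TZVP//B3LYP-D3(BJ)/def2-SVP in the gas phase goes with the shorter C7-N2 distance at the transition state.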